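Bonds to make and break in `CC[S@:8](=O)c1cc(F)cc(F)c1.C[C:1](=[O:9])[O:5][OH:3]>>CC[S@:8](=O)(c1cc(F)cc(F)c1)=[O:3].C[C:1]([OH:9])=[O:5]`: S8-O3 and H3-O9 form, O3-H3 and O3-O5 break. The step drawn here, read from left to right, is an oxidation of a sulfoxide to a sulfone by a peracid. The barrier is computed for the neutral sulfoxide and the neutral peracid in the gas phase, so it gives no rate, and this step alone does not show how a sulfoxide compares with its sulfide.

The sulfoxide has three groups on S8: an ethyl group joined through its methylene carbon, one oxygen drawn double-bonded, and an aryl ring. That ring is a six-membered benzene ring with two fluorine atoms, each meta to the ring carbon attached to S8 and meta to the other fluorine. S8 is drawn with a defined configuration. The peracid is peracetic acid, an open chain of reacting atoms: a methyl group sits on C1, C1 is double-bonded to O9 and single-bonded to O5, O5 is joined to O3, and O3 carries H3. O3 is the outer peroxide oxygen, and O5 is the peroxide oxygen on the carbonyl carbon. S8 takes up O3, the oxygen that carries the hydrogen. The acceptor of H3 is O9, which lies three bonds along the chain from O3. O5-C1 rises to a double bond and C1-O9 drops to a single bond, giving acetic acid with the former H3 on O9. New in the sulfone is a second oxygen on S8, namely O3, drawn double-bonded.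

Gas phase, electronic energies, barriers from the separated molecules; the geometries come from B3LYP-D3(BJ)/def2-SVP. This step's barrier is 22.4 kcal/mol at M06-2X/def2-TZVP and 19.0 kcal/mol at ωB97M-V/def2-TZVP: it moves by -3.4 kcal/mol. Its class, 44 steps computed alike, has a median of -3.4 kcal/mol for that change, with eight of ten from -3.8 kcal/mol to -3.1 kcal/mol: this step lies inside that span. For a next step computed alike expect the barrier at ωB97M-V/def2-TZVP within 0.4 kcal/mol of its barrier at M06-2X/def2-TZVP plus the class's median: the sum lay that near in eight of ten or more of the steps counted. With nothing added this step's barriers at M06-2X/def2-TZVP and at ωB97M-V/def2-TZVP lie 3.4 kcal/mol apart; adding the median gives 19.0 kcal/mol and leaves 0.0 kcal/mol: within the allowance. The 44 steps counted include this step.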